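Start with what sits on the reacting atoms. In `COC(=O)[C:6](C#N)=[N+:8]=[N-:7]` the diazo carbon C6 carries a methyl ester group and a cyano group, and it is joined through N8 to the terminal nitrogen N7. In `Br[C:5]#[CH:1]` the alkyne carbon C5 bears bromine and C1 bears hydrogen. The product `COC(=O)[C@@:6]1(C#N)[N:8]=[N:7][CH:1]=[C:5]1Br` is a five-membered ring. The bond C6-C5 forms and the bond N7-C1 forms, while C5-C1 drops to a double bond and C6-N8 drops to a single bond. C6 ends up as a carbon with four substituents, still holding its ester and cyano groups, next to the carbon that holds bromine.

How high would the climb be? The forecaster reasoned that the ester and cyano groups pull electron density out of the diazo unit and make it a poor donor. It reasoned that the bromoalkyne is only mildly polarised and that the two partners would be poorly matched. The forecaster thought that the s-cis arrangement keeps the ester conjugated with the diazo unit at small cost. The stabilised diazo compound would have to give up its delocalisation, so a middling climb was expected. For the energy released, the forecaster argued that two pi bonds are traded for two sigma bonds in a ring that should cost little to close. It reasoned that the stabilisation lost at the diazo carbon would temper the release.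

A convention is needed here: energies are given in electronic energy at ωB97M-V/def2-TZVP//B3LYP-D3(BJ)/def2-SVP in the gas phase, unless something else is named, and a barrier is counted from the separated molecules. For this saddle point the calculation gives a barrier of 22.2 kcal/mol in electronic energy above the separated molecules at ωB97M-V/def2-TZVP//B3LYP-D3(BJ)/def2-SVP in the gas phase. On the height of the climb, the blind forecast of 22.0 kcal/mol for the barrier in electronic energy above the separated molecules at ωB97M-V/def2-TZVP//B3LYP-D3(BJ)/def2-SVP in the gas phase lies 0.2 kcal/mol under the calculated value and counts as a hit. The product side comes out with a reaction energy of -44.4 kcal/mol in electronic energy between the separate, relaxed molecules of the two sides at ωB97M-V/def2-TZVP//B3LYP-D3(BJ)/def2-SVP in the gas phase. The blind forecast of -38.0 kcal/mol for the reaction energy in electronic energy between the separate, relaxed molecules of the two sides at ωB97M-V/def2-TZVP//B3LYP-D3(BJ)/def2-SVP in the gas phase lies 6.4 kcal/mol over the calculated value.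

That one saddle point can be quoted with other numbers: keeping the structures of the saddle point and of the minima on both sides as B3LYP-D3(BJ)/def2-SVP gave them, the barrier in electronic energy above the separated molecules in the gas phase is 16.7 kcal/mol at B3LYP-D3(BJ)/def2-SVP, 23.2 kcal/mol at B3LYP/6-31G(d), 19.6 kcal/mol at B3LYP-D3(BJ)/def2-TZVP and 22.2 kcal/mol at ωB97M-V/def2-TZVP. Taking the plain small-basis variant, set against B3LYP-D3(BJ)/def2-SVP, B3LYP/6-31G(d)//B3LYP-D3(BJ)/def2-SVP raises the barrier, counted from the separated molecules, by 6.5 kcal/mol, both in electronic energy in the gas phase. With the triple-zeta basis, set against B3LYP-D3(BJ)/def2-SVP, B3LYP-D3(BJ)/def2-TZVP//B3LYP-D3(BJ)/def2-SVP raises the barrier, counted from the separated molecules, by 3.0 kcal/mol, both in electronic energy in the gas phase.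

The surroundings come next. For acetonitrile, going from the gas phase to a conductor-like polarizable continuum model of acetonitrile at B3LYP-D3(BJ)/def2-SVP, in electronic energy, raises the barrier, counted from the separated molecules, by 2.3 kcal/mol. In the other acetonitrile model, going from the gas phase to the SMD (solvation model based on density) continuum model of acetonitrile at B3LYP-D3(BJ)/def2-SVP, in electronic energy, raises the barrier, counted from the separated molecules, by 1.3 kcal/mol. For toluene, going from the gas phase to a conductor-like polarizable continuum model of toluene at B3LYP-D3(BJ)/def2-SVP, in electronic energy, raises the barrier, counted from the separated molecules, by 1.3 kcal/mol. Finally, going from the gas phase to the SMD (solvation model based on density) continuum model of toluene at B3LYP-D3(BJ)/def2-SVP, in electronic energy, moves the barrier, counted from the separated molecules, by 0.6 kcal/mol, which counts as about the same.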